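Look at the groups on and next to the reacting atoms in this reaction: `FC(F)(F)/[C:9](=[CH:5]/[C:2](c1ccc(Br)cc1)=[O:7])[O:3][SiH3:4]>>FC(F)(F)[C:9](/[CH:5]=[C:2](/c1ccc(Br)cc1)[O:7][SiH3:4])=[O:3]`. The step drawn here, read from left to right, is a 1,5-shift of a silyl group between the two oxygens of a silyl enol ether of a 1,3-dicarbonyl compound. What sits at C9? A trifluoromethyl group, and beside it O3, which carries the silyl group, Si4 with its three hydrogens. What sits at C2? A para-bromophenyl group, and O7, doubly bonded to C2 as the oxygen of a ketone. Between these two carbons stands C5, which bears one hydrogen and is joined to C9 by a double bond and to C2 by a single bond. In the reactant, then, the enol ether lies on the side of the trifluoromethyl group and the ketone on the side of the aryl group.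

Which bonds change? There are six, and you can take them in two groups. Silicon changes partners: O7-Si4 forms and O3-Si4 breaks. The other four lie in the chain between the two oxygens, and each changes its order. C9-O3 rises to a double bond, and C5-C9 drops to a single bond. C2-C5 rises to a double bond, and O7-C2 drops to a single bond. What is new on the right-hand side? C9 now bears O3 as a carbonyl oxygen, in a trifluoromethyl ketone, and C2 bears O7 with the silyl group on it, next to the para-bromophenyl group. Does anything join or leave? Nothing does: reactant and product are isomers, and C5 keeps its one hydrogen.

Geometries from B3LYP-D3(BJ)/def2-SVP; on them electronic energies in the gas phase, barriers from the reactant at its lowest located minimum. The barrier of this step: 6.2 kcal/mol at B3LYP-D3(BJ)/def2-SVP; 6.7 kcal/mol at ωB97M-V/def2-TZVP; the move, +0.5 kcal/mol. Its class, 49 steps computed alike, has a median of +0.1 kcal/mol for that change, with eight of ten from -0.5 kcal/mol to +0.5 kcal/mol: this step lies at the upper edge of that span. A small median move, +0.1 kcal/mol: on a next step of this class computed alike allow for 0.6 kcal/mol around the barrier at B3LYP-D3(BJ)/def2-SVP with the median added: so near the sum came to the barrier at ωB97M-V/def2-TZVP in eight of ten or more of these steps. Held against this step: the sum, 6.3 kcal/mol, lies 0.4 kcal/mol from the barrier at ωB97M-V/def2-TZVP, 6.7 kcal/mol: inside the allowance.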